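`C/[CH:6]=[N+:5](/C)[O-:3].NC(=O)[CH:7]=[CH2:1]>>C[C@H:6]1[N:5](C)[O:3][C@@H:7](C(N)=O)[CH2:1]1`

`C=C/[CH:6]=[N+:5](/C)[O-:3].NC(=O)[CH:7]=[CH2:1]>>C=C[C@@H:6]1[N:5](C)[O:3][C@H:7](C(N)=O)[CH2:1]1`

The two reactions drawn here belong to one class: read from left to right, each is a 1,3-dipolar cycloaddition of a nitrone to an alkene.

Same in both, the methyl member and the vinyl member: the alkene partner, with C1 as a bare methylene end and a carbamoyl group on C7. Also the same is the nitrone core: C6 is doubly bonded to N5, N5 carries a methyl group and a formal plus charge, and O3 sits on N5 with a formal minus charge. Two bonds form in each reaction: C6-C1 forms and O3-C7 forms. No bond breaks outright as drawn. C6-N5 drops to a single bond, C1-C7 drops to a single bond, and the formal charges on N5 and O3 are gone in the product. The one change between the members sits on C6, an atom that gains a bond: the methyl member has a methyl group there, the vinyl member a vinyl group. Each product is a neutral five-membered ring of O3, N5, C6, C1 and C7, with the ring oxygen bonded to the ring nitrogen and C1 as a methylene between C6 and C7. The carbamoyl group stays on C7, and the vinyl double bond is drawn intact in its product.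

Two barriers that lie 1.0 kcal/mol or less apart count as too close to call; one set of geometries, from B3LYP-D3(BJ)/def2-SVP, serves both levels; every barrier below is an electronic energy in the gas phase; either member's barrier starts from the separated molecules.

At B3LYP/def2-SVP, the methyl member has a barrier of 11.3 kcal/mol and the vinyl member one of 15.2 kcal/mol; the methyl member's is the lower by 3.9 kcal/mol.

The methyl member's barrier stands at 3.0 kcal/mol and the vinyl member's at 6.7 kcal/mol at B3LYP-D3(BJ)/def2-SVP: the methyl member has the lower one, by 3.7 kcal/mol.

From B3LYP/def2-SVP to B3LYP-D3(BJ)/def2-SVP the methyl member's barrier moves by -8.3 kcal/mol and the vinyl member's by -8.5 kcal/mol: the gap (the vinyl member's barrier less the methyl member's) goes from +3.9 kcal/mol to +3.7 kcal/mol and so moves by 0.2 kcal/mol.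

Taking the counted pairs of the class together, 161 pairs of 208 reactions, barriers move by 8.5 kcal/mol in the median, gaps by 0.6 kcal/mol, each taken without its sign; in eight of ten pairs the gap moves by 1.1 kcal/mol at most; where the gap is called at B3LYP/def2-SVP, in 95 pairs, the order holds at B3LYP-D3(BJ)/def2-SVP in 84, turns in none and is too close to call in 11; the count holds this pair too.

For a further pair of this class, the gap at B3LYP/def2-SVP stands for the gap at B3LYP-D3(BJ)/def2-SVP, give or take 1.1 kcal/mol in eight cases of ten; a barrier by itself moves by 8.5 kcal/mol in the median, at least twice as far as a gap (0.6 kcal/mol); how true either level is lies outside these numbers.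

For this pair the gap's move is 0.2 kcal/mol: within the 1.1 kcal/mol of eight in ten; the pair's order holds: the methyl member has the lower barrier at B3LYP/def2-SVP and at B3LYP-D3(BJ)/def2-SVP.

How often such an estimate holds was counted on some computed cases of the class; for further cases it may hold less often.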